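Two bonds to make in `CC[N:5]=[N+:8]=[N-:6].CCCC[C:4]#[CH:2]>>CCCC[c:4]1[n:5](CC)[n:8][n:6][cH:2]1`: N5-C4 and N6-C2 form, the two ends of the azide chain closing onto the two carbons of the triple bond, and no bond breaks outright. One molecule is ethyl azide, a chain of three nitrogens: N5 carries the ethyl group and is drawn double-bonded to N8, N8 has the formal plus charge and is double-bonded to N6, and N6, the open end of the chain, has the formal minus charge. The other is hexyne with its triple bond at the end of the chain: C2 carries one hydrogen, and C4 carries the butyl group, whose methylene carbon stands right beside the triple bond. N5-N8 drops to a single bond. C4-C2 is a triple bond in the alkyne and a ring bond in the product. New in the product is a five-membered ring running through N5, N8, N6, C2 and C4, with both formal charges gone; N5 with its ethyl group and C4 with its butyl group now stand side by side in it, and C2 is the ring carbon with a hydrogen.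

The numbers of 52 reactions of our own computing, each, as drawn, a 1,3-dipolar cycloaddition of an azide to an alkyne, stand together on a card (a summary in numbers, counted over reactions of one class) of this reaction's class; without exception they pair an azide with a terminal alkyne; the card takes, of each reaction, the path that bonds the substituted carbon of the alkyne to the substituted nitrogen of the azide. From member to member of the card the group on the azide's nitrogen and the group on the methylene carbon beside a terminal triple bond change; as drawn they differ in nothing else. Electronic energies throughout, at ωB97M-V/def2-TZVP//B3LYP-D3(BJ)/def2-SVP in the gas phase; barriers are measured from the separated molecules. The card's barriers have a median of 18.0 kcal/mol; eight of ten lie between 16.4 kcal/mol and 19.3 kcal/mol. As an estimate for a member left out, the median of the others has a mean absolute error of 1.1 kcal/mol; for 88% of the members it lies within two kcal/mol. Left out in its turn, this reaction is given 18.0 kcal/mol. This reaction's calculated barrier is 19.8 kcal/mol. Held against the range that eight in ten of the card's barriers fill, this barrier lies over its upper end. At 1.8 kcal/mol too low, the estimate's miss is larger than the card's mean error of 1.1 kcal/mol. At the saddle point, the card has N5-C4 between 2.20 Å and 2.25 Å in eight of ten reactions and estimates 2.23 Å; calculated: 2.22 Å; the card has N6-C2 between 2.10 Å and 2.16 Å in eight of ten reactions and estimates 2.12 Å; calculated: 2.16 Å. Of the two forming bonds, estimate and calculation have the same one as the longer: N5-C4.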